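`C[C@@H:1]1[S:4][CH:6]=[C:5]1c1ccccc1`

The bond to be broken is S4-C1, and the drawing has no bond to be made between atoms that stand apart: `C[C@@H:1]1[S:4][CH:6]=[C:5]1c1ccccc1>>C/[CH:1]=[C:5](\c1ccccc1)[CH:6]=[S:4]`. The step drawn here, read from left to right, is a four-electron ring opening of a 2H-thiete. The reactant is a four-membered ring of C1, S4, C6 and C5. C1 is the saturated ring carbon and a stereocentre; it carries a methyl group and one hydrogen and is bonded to S4 and C5. S4 is a sulfur with single bonds to C1 and C6. C6 carries one hydrogen and is joined by the ring's double bond to C5, and C5 carries the phenyl group. When S4-C1 breaks, the ring opens to a chain. C5-C1 rises to a double bond, C6-C5 drops to a single bond, and S4-C6 rises to a double bond. The product has a terminal sulfur, bound to C6 alone, and an open-chain alkene in which C1 bears the methyl group and C5 bears the phenyl group, drawn on the same side of the new double bond. The stereocentre at C1 is gone. B3LYP-D3(BJ)/def2-SVP for energies, geometries and harmonic frequencies alike, an ideal gas at 298.15 K and 1 atm; in this class one molecule passes through the saddle point, and barriers count from the reactant at its lowest located minimum. Three terms lead from the electronic barrier to the free energy of activation: zero-point energy, thermal enthalpy, and minus the temperature times the entropy, each as a change. This step's barrier: 22.4 kcal/mol in electronic energy, 21.0 kcal/mol in free energy; the correction is -1.4 kcal/mol. Taken alone the entropy term amounts to -0.1 kcal/mol; with one molecule, translation is kept and rotation nearly so, and what changes is vibration. 106 of this class's steps give a median correction of -1.2 kcal/mol; their middle four fifths span -1.9 kcal/mol to -0.5 kcal/mol; the step told here lies inside that range. The electronic barrier of a further step, lowered by 1.2 kcal/mol, estimates the barrier in free energy; the margin, 0.7 kcal/mol, was enough for at least four in five counted steps. Checked on this step itself: 21.2 kcal/mol from the rule, 21.0 kcal/mol from the calculation, a distance of 0.2 kcal/mol, inside the margin.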